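We begin with the bonds that change, and we put the whole step on the board: `CC(C)Nc1nc(NCc2ccco2)c2c(ccc[c:1]2[Br:6])n1.[Cu:2]<-1(<-[NH:5](CC[NH]1C)C)[N:3]1CCCC1=[O:4]>>[Cu:2]<-1([N:3]2C(=[O:4])CCC2)([Br:6])([c:1]2cccc3c2c(nc(NC(C)C)n3)NCc2occc2)<-[NH](C)CC[NH:5]1C`. As the drawing has it, Cu2-C1 and Cu2-Br6 form while C1-Br6 breaks. The step is the cleavage of an aryl-halogen bond at a neutral copper complex, an oxidative addition. We look first at the aryl partner: C1 is a ring carbon of a quinazoline, which also carries an isopropylamino group and a furfurylamino group, and Br6 sits on C1. OrbMol v2 (a neural network potential) supplied the energies and structures. Now we turn to the metal. At the start Cu2 bears dimethylethylenediamine and a deprotonated pyrrolidinone. N3 is the ring nitrogen of that five-membered lactam, O4 is its carbonyl oxygen, and H5 sits on an amine nitrogen of the diamine. In the end drawing, Cu2 carries the quinazoline through C1, along with Br6, N3 and both diamine nitrogens.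

The drawing leaves us some questions. Do the partners begin as one body? The two drawn molecules make up one complex at the start. The aryl halide is not yet bound to Cu2 at the start, and its approach is part of the climb. Which spin state do we take? All three points were calculated with paired spins, as a singlet.

What happens to the bond that breaks? C1-Br6 passes from 1.92 Å in the first minimum to 2.23 Å in the transition structure and to 2.99 Å in the second minimum. And what about the new bonds at copper? Cu2-C1 runs from 2.06 Å at the saddle to 1.91 Å in the second minimum. At the transition state Cu2-Br6 is 2.39 Å, in the second minimum 2.34 Å. The angle C1-Cu2-Br6 is 60° at the saddle and 89° in the second minimum. How does the lactam respond? Cu2-N3 moves from 1.98 Å at the saddle to 1.90 Å in the second minimum. The angle N3-Cu2-C1 moves from 94° in the transition structure to 83° in the second minimum. Does H5 keep in touch with O4 along the way? At the transition state the contact H5···O4 reads 1.8 Å; it is 2.0 Å in the first minimum and 1.9 Å in the second minimum.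

Now we come to the energies. OrbMol v2 imitates ωB97M-V/def2-TZVPD; a small network taught at this level on like steps corrected the electronic energies. Zero-point energy is left out of the electronic energies. Energies are gas-phase electronic energy, measured from the first minimum, unless said otherwise. We write down a barrier of 11.2 kcal/mol in electronic energy. Just one starting conformer and arrangement of the partners was followed. The end lies 2.8 kcal/mol above the start in electronic energy. Beside it we put 8.4 kcal/mol in electronic energy for the reverse step. We then add a free energy barrier of 9.2 kcal/mol at 298 K and one atmosphere (low modes after Grimme). The correction enters the electronic energy only, and the thermal terms are the potential's own. In free energy at 298 K the end lies at 1.4 kcal/mol against the start. Just this step of the cycle was computed. One nitrogen of the chelating ligand is held only loosely by copper once this step has ended.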